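Begin with the drawing and nothing beyond it: `N(C(C)=O)(C[CH:5]=[CH2:4])c1c(=O)[nH]c(=O)n([c:8]1)[C@@H]1O[C@@H]([C@@H](O)C1)CO>>n1([c:8]2c(N(C(=O)C)C[CH:5][CH2:4]2)c([nH]c1=O)=O)[C@H]1C[C@@H]([C@H](O1)CO)O`. C8 is a ring carbon of the uracil and carries the unpaired electron. Its neighbours are the ring nitrogen bearing the sugar and the ring carbon bearing the amide nitrogen. That amide nitrogen holds an acetyl group and the allyl group, whose terminal methylene is C4 and whose inner carbon is C5. This is a six-membered ring closure by an aryl radical onto an allyl group. What must change? C4-C8 forms, and C4-C5 turns into a single bond.

What should one anticipate from the structures alone? The forecaster reasoned that a sigma radical at C8 would be very reactive. It expected a strongly exothermic step with a small intrinsic barrier and an early transition state. The forecaster argued that the short tether would work against this, since the alkene would have to twist to reach the radical orbital. It expected the sugar beside the radical carbon to cost some energy too. The forecaster concluded that the barrier should sit above those of simple intermolecular aryl radical additions. It expected the forming bond to be long at an early transition state, beyond a normal single bond.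

What has to be known, then? The length of the new bond comes next. The computed structure has C4-C8 measuring 2.39 Å at the transition state. The forecast of 2.30 Å for C4-C8 came out 0.09 Å too short. And what of C4-C5? The calculation finds C4-C5 at 1.33 Å at the start of the path and C4-C5 at 1.34 Å at the saddle point. The closed ring has C4-C8 at 1.51 Å at the path's end and C4-C5 at 1.49 Å at the path's product end.

How high does the barrier lie? Gas-phase electronic energy is meant, measured from the reactant-side minimum. The source of both energies and geometries is the neural network potential OrbMol v2. The closure faces a 2.1 kcal/mol barrier. The blind guess of 9.0 kcal/mol for the barrier lay 6.9 kcal/mol too high. And where does the step finish? The closure comes out with a -36.0 kcal/mol reaction energy between the minima at either end. The barrier rests on a single starting conformer. The potential approximates ωB97M-V with def2-TZVPD.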